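Which bonds change in the step `C=[C:8]1[C-:2](O)[C@@H:4](C)[N@@H+:7]1N>>C=[C:8](/[C:2](O)=[CH:4]\C)[NH:7]N`, how high is its barrier, and what margin belongs to a further step of the same class? As drawn, C2 carries a hydroxyl group and a negative formal charge, C4 a methyl group and one hydrogen, N7 an amino group, one hydrogen and a positive formal charge, and C8 a methylene end. A carbon-nitrogen bond breaks and a carbon-carbon single bond becomes a double bond: this step and the other members of its class, steps that start from one molecule, taken from a public data set and computed anew, share this pattern of bonds. The sorting looks at the changing bonds and at which of them share an atom, at nothing beyond in the molecule; the members hold up to 10 non-hydrogen atoms.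

The reactant `C=[C:8]1[C-:2](O)[C@@H:4](C)[N@@H+:7]1N` is a neutral molecule that holds two formal charges of opposite sign. Its ring runs from N7 to C8, from C8 to C2, from C2 to C4 and from C4 back to N7, so it is a four-membered ring of one nitrogen and three carbons. N7 and C4 are both stereocentres as drawn. The bond N7-C4 breaks, and the ring opens. C2-C4 rises to a double bond. The product `C=[C:8]([NH:7]N)/[C:2](O)=[CH:4]\C` is an open chain with no formal charges and no stereocentre at N7 or C4: the new double bond joins C2, which bears the hydroxyl group, to C4, which bears the methyl group and one hydrogen, and N7 is now a neutral nitrogen bonded to C8, its amino group and one hydrogen.

The two barriers told here count from the minimum at the reactant end of the path; in this class one molecule passes through the saddle point; all at B3LYP-D3(BJ)/def2-SVP, geometries and harmonic frequencies too, as an ideal gas at 298.15 K and 1 atm. A Gibbs free energy of activation adds to the electronic barrier the changes in zero-point energy, thermal enthalpy and, times minus the temperature, entropy. This step's barrier: 11.6 kcal/mol in electronic energy, 11.0 kcal/mol in free energy; the correction is -0.6 kcal/mol. 74 steps counted for the class: a median correction of -1.0 kcal/mol, four in five between -1.6 kcal/mol and -0.5 kcal/mol; this step's correction lies inside that range. Taking 1.0 kcal/mol off the electronic barrier of each of these steps gave the one in free energy to within 0.6 kcal/mol in at least four cases in five: the margin to keep. Here: 10.6 kcal/mol with the median correction, 11.0 kcal/mol by the calculation: 0.4 kcal/mol apart, inside the margin.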